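`C[N-:3][N+:1]#[C:5]c1ccccc1F.C[N:2]=[CH2:6]`

If I swap the 2-fluorophenyl group on C5 for a 3-chlorophenyl group, what happens to this ring closure?

Start with the single change. The group on C5 is a 2-fluorophenyl group in one member and a 3-chlorophenyl group in the other, and everything else stays as it is. The 2-fluorophenyl member, as drawn, is `C[N-:3][N+:1]#[C:5]c1ccccc1F.C[N:2]=[CH2:6]>>C[N:3]1[N:1]=[C:5](c2ccccc2F)[N:2](C)[CH2:6]1`. The 3-chlorophenyl member is `C[N-:3][N+:1]#[C:5]c1cccc(Cl)c1.C[N:2]=[CH2:6]>>C[N:3]1[N:1]=[C:5](c2cccc(Cl)c2)[N:2](C)[CH2:6]1`.

Read the labels with me. In each reactant, N3 carries a methyl group and a formal negative charge, and it is joined to N1, which carries a formal positive charge and is joined to C5. The partner `[CH2:6]=[N:2]C` brings N2, which carries a methyl group, and the methylene end C6, joined to N2 by a double bond. Two bonds form: C5-N2 and N3-C6. The product has a ring of five atoms: N3, N1, C5, N2 and C6. N2-C6 drops to a single bond, and C5-N1, drawn triple on the left, is drawn double in the product.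

Now place the change. The varied group stands on C5, an atom that gains a bond. In the 2-fluorophenyl group, the fluorine stands on the ring carbon next to the point of attachment. In the 3-chlorophenyl group, the chlorine stands on the ring carbon two positions from that point.

That leaves three questions. What does the swap do to the barrier? How do the two transition states look at C5-N2, the new bond on the atom that carries the group, and then at N3-C6, the new bond at the other end of the ring? And where does each reaction end?

Take the barrier. The setting, unless another is named: electronic energy, ωB97M-V/def2-TZVP//B3LYP-D3(BJ)/def2-SVP, the gas phase, with a barrier measured from the separated molecules. For the swap itself, going from the 2-fluorophenyl member to the 3-chlorophenyl member raises the barrier in electronic energy above the separated molecules at ωB97M-V/def2-TZVP//B3LYP-D3(BJ)/def2-SVP in the gas phase by 1.7 kcal/mol, from 1.1 kcal/mol to 2.8 kcal/mol.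

Now the transition states, one member beside the other. Charges are IAO charges and bond orders are Wiberg bond orders in the IAO basis, at B3LYP-D3(BJ)/def2-SVP. As for the place on the path, the transition state is early in both members. For C5-N2 and then N3-C6, ask how far each bond has come and what charge stands on the atoms they join. Ask too how evenly the two bonds change. Side by side, the two members are about the same in the mean share of their change in bond order that the two forming bonds have made, the charge on C5, the charge on N3, the charge on N2, the charge on C6 and the synchronicity, all at the transition state.

Then comes the end of the path, at the rings `CN1CN(C)C(c2ccccc2F)=N1` and `CN1CN(C)C(c2cccc(Cl)c2)=N1`. The reaction energy in electronic energy between the separate, relaxed molecules of the two sides at ωB97M-V/def2-TZVP//B3LYP-D3(BJ)/def2-SVP in the gas phase for the 2-fluorophenyl member, -68.7 kcal/mol, is lower than that for the 3-chlorophenyl member, -67.1 kcal/mol.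

The barriers can also be read at the level that produced the geometries. The barrier in electronic energy above the separated molecules at B3LYP-D3(BJ)/def2-SVP in the gas phase for the 2-fluorophenyl member, -2.4 kcal/mol, and that for the 3-chlorophenyl member, -2.0 kcal/mol, are about the same.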